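What does the saddle point of this step look like, and how high does it lie?

Let us put the step on the board: `C1C[N+:7]([O-:4])=[CH:1]C1.CC[CH:9]=[S:8]>>CC[C@@H:9]1[O:4][N:7]2CCC[C@@H:1]2[S:8]1`.

As drawn, from left to right, this step is a 1,3-dipolar cycloaddition of a nitrone to a thiocarbonyl group.

Partner A is `[O-:4][N+:7]1=[CH:1]CCC1`, which bears C1, O4 and N7, and partner B is `CC[CH:9]=[S:8]`, which bears S8 and C9.

We start with what the drawing tells us. Partner A holds a ring of five atoms. In that ring, N7 is drawn with a plus sign and is double-bonded to C1, and it also bears O4, drawn with a minus sign. C1 carries one hydrogen and is joined to a ring methylene. In partner B, C9 is double-bonded to S8 and carries the ethyl group and one hydrogen.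

Now we compare the two ends of the arrow. Two bonds form, C1-S8 and O4-C9. C1-N7 drops to a single bond, and S8-C9 drops to a single bond. In the drawn product, C1, S8, C9, O4 and N7 make up a new ring, and C1 and N7 also remain in the old one.

That leaves us with several open questions. Does all of this run as one event along the path, or in stages? Along the path the bonds change in one stage. The saddle point on this path has a single imaginary frequency of 219i cm-1.

How long are the new bonds at that point? The optimised structure has C1-S8 at 2.54 Å and O4-C9 at 1.97 Å at the transition state, with the reacting atoms in a ring of five atoms and an endo arrangement. For comparison, the product structure has a C1-S8 distance of 1.88 Å at the product end of the path and an O4-C9 distance of 1.44 Å.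

Next we want a measure of bonding, and by bond order is meant the Wiberg bond order in the IAO basis, by charge the IAO charge, at B3LYP-D3(BJ)/def2-SVP. How far has each new bond come? The bond order of O4-C9 at the transition state, 0.42, is larger than that of C1-S8, 0.31. C1-S8 has made 29% of its change in bond order at the transition state, and O4-C9 has made 39% of its change in bond order. The two forming bonds have made 34% of their change in bond order on average, and the structure has a synchronicity of 0.85 at the transition state.

What about the bonds that the partners bring with them? At the saddle point we find C1-N7 with a bond order of 1.43 at the transition state, S8-C9 with a bond order of 1.46 and O4-N7 with a bond order of 1.19. Where does that place this structure between the two ends? The saddle point is early.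

Which partner gives electrons to which? We look at the frontier orbitals of the separate partners: the gap from the HOMO of partner B to the LUMO of partner A at B3LYP-D3(BJ)/def2-SVP, 5.6 eV, is larger than the gap from the HOMO of partner A to the LUMO of partner B at B3LYP-D3(BJ)/def2-SVP, 3.7 eV. Then we turn to the atoms themselves. On partner B, the calculation has -0.13 e on S8 at the reactant end of the path and -0.22 e on S8 at the transition state. On partner A, we have -0.49 e on O4 at the reactant end of the path and -0.41 e on O4 at the transition state.

That brings us to the height of the saddle point. What follows is electronic energy at ωB97M-V/def2-TZVP on geometries from B3LYP-D3(BJ)/def2-SVP in the gas phase, with each barrier counted from the complex of the two partners, wherever nothing else is named. For the climb itself, the calculation gives a barrier that comes to 2.9 kcal/mol in electronic energy above the complex of the two partners at ωB97M-V/def2-TZVP//B3LYP-D3(BJ)/def2-SVP in the gas phase.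

Where does the step end? In the calculation, it ends with a reaction energy that comes to -22.6 kcal/mol in electronic energy between the minima at the two ends of the path at ωB97M-V/def2-TZVP//B3LYP-D3(BJ)/def2-SVP in the gas phase.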